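`C=[C:2](/[N:9]=[CH:4]/N(C)C)[O:8]C`

Start with what you can read straight off the drawing. C2 carries three things: a methylene end joined to it by a double bond, the methoxy oxygen O8, and the nitrogen N9. N9 is double-bonded to C4, and C4 holds one hydrogen and a dimethylamino group. So the methoxy group sits on one carbon of a carbon-nitrogen-carbon chain, with C4 at the other end. Here is the reaction: `C=[C:2](/[N:9]=[CH:4]/N(C)C)[O:8]C>>C=[C:2]=[N:9][CH:4](N(C)C)[O:8]C`.

What has to change? C4-O8 forms and C2-O8 breaks, so the oxygen moves from C2 to C4. C4-N9 drops to a single bond, and C2-N9 rises to a double bond. On the right you now have a methylene end, then C2 and N9 in a run of two consecutive double bonds, and finally C4 bearing the methoxy group, the dimethylamino group and its hydrogen. At the transition state the reacting atoms form a ring of four atoms: C2, N9, C4 and O8.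

What would you expect from the structures alone? The forecaster pictured the oxygen swinging across a tight four-atom arrangement. The forecaster reasoned that the vinyl group and the nitrogen lone pair should stabilize positive charge at C2 as the oxygen leaves, but was mistaken about the vinyl group: C2 is itself a vinylic carbon, and its π bond to the methylene end lies at right angles to the orbital that empties. The forecaster argued that the dimethylamino group would leave C4 a poor acceptor until the double bond had shifted toward C2. C2-O8 should therefore change first, and C4-O8 should close only afterwards. The forecaster expected one stage with no real intermediate, since a separated ion pair would cost too much. The product was expected to give up the conjugation of the reactant, so the step should be uphill, and the transition state should lie late. The forecaster judged that the tight crossing, the polar bond cleavage and the uphill balance should all push the barrier up.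

Now to the calculation, and to the path itself. What follows is electronic energy at B3LYP-D3(BJ)/def2-SVP in the gas phase wherever nothing else is named, with each barrier counted from the minimum at the reactant end of the path. The charges are IAO charges and the bond orders are of Wiberg's kind, in the IAO basis.

Put your eye on O8 and its two carbons, C2 and C4. Where does the oxygen stand near the start of the stretch in which the bonds change? 4% into the stretch of the path in which the bonds change, the electronic energy at B3LYP-D3(BJ)/def2-SVP in the gas phase stands at 29.2 kcal/mol above the minimum at the reactant end of the path; C4-O8 is 2.33 Å long (bond order 0.03), C2-O8 is 1.41 Å long (0.94).

Now go to the top of the climb and check the same two bonds. 60% into that stretch the energy stands at 62.3 kcal/mol; C4-O8 is 1.85 Å long (bond order 0.46), C2-O8 is 1.93 Å long (0.38). The point at 60% of that stretch is not the path's end: its energy stands 34.3 kcal/mol above the minimum at the product end of the path. The step has a reaction energy of 28.0 kcal/mol in electronic energy between the minima at the two ends of the path at B3LYP-D3(BJ)/def2-SVP in the gas phase.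

Where does the transition state lie? The transition state lies at 60% of the stretch of the path in which the bonds change. The blind forecast that the transition state would be late does not hold: judged by how far the bond changes have come, the transition state is central.

How high is the climb to it? The calculation gives a 62.3 kcal/mol barrier in electronic energy above the minimum at the reactant end of the path at B3LYP-D3(BJ)/def2-SVP in the gas phase. Beside it stands a 61.1 kcal/mol barrier in electronic energy above the minimum at the reactant end of the path at ωB97M-V/def2-TZVP//B3LYP-D3(BJ)/def2-SVP in the gas phase. On the height of the barrier, the blind forecast of 40.0 kcal/mol for the barrier in electronic energy above the minimum at the reactant end of the path at B3LYP-D3(BJ)/def2-SVP in the gas phase came out 22.3 kcal/mol too low.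

Do the two carbon-oxygen bonds change together or one after the other? C2-O8 reaches half of its change at 51% of the stretch of the path in which the bonds change, and C4-O8 reaches half of its change at 60% of that stretch. The blind forecast that C2-O8 would change before C4-O8 along the path has the numbers leaning its way: they put C2-O8 ahead, though not by enough on every measure for a firm call.

What remains is the form of the whole crossing. As for the shape of the path, the forecast that the path would run in one stage holds: along the path the bonds change in one stage.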